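`CO[c:1]1o[cH:8][cH:2][cH:3]1.C[C:6](C(=O)C(F)(F)F)=[CH2:7]`

The ring of the reacting atoms at the saddle point has six atoms, C1, C3, C2, C8, C6 and C7, and I read them off this step: `CO[c:1]1o[cH:8][cH:2][cH:3]1.C[C:6](C(=O)C(F)(F)F)=[CH2:7]>>CO[C@@:1]12O[C@@H:8]([CH:2]=[CH:3]1)[C@:6](C)(C(=O)C(F)(F)F)[CH2:7]2`. I take the left side apart. In the five-membered ring of `CO[c:1]1[cH:3][cH:2][cH:8]o1`, C1 carries the methoxy group and C8 is the other carbon beside the ring oxygen. C3 and C2 lie between them. In `[CH2:7]=[C:6](C)C(=O)C(F)(F)F`, C7 is the methylene end, and C6 carries a methyl group and the trifluoroacetyl group. C7 meets C1 and C6 meets C8, so two bonds form: C1-C7 and C8-C6. C1-C3 and C2-C8 drop to single bonds. C3-C2 rises to a double bond. C7-C6 drops to a single bond. The product is `CO[C@]12C=C[C@H](O1)[C@](C)(C(=O)C(F)(F)F)C2`. The step drawn here, read from left to right, is a Diels-Alder reaction.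

The transition state is exo, with the carbonyl of the trifluoroacetyl group s-cis to the reacting C7-C6 double bond. I fix the structures now. The saddle point and the minima on both sides were optimised at B3LYP-D3(BJ)/def2-SVP in the gas phase. Every other level is a single point on those geometries.

Three questions are open. How high is the barrier at the geometry's own level? What does each other level give for this saddle point? How far does each of those numbers stand from the first one?

Energies are given in electronic energy at B3LYP-D3(BJ)/def2-SVP in the gas phase and a barrier is counted from the separated molecules, unless something else is named. I start with the geometry's own level, which has a barrier of 10.6 kcal/mol at B3LYP-D3(BJ)/def2-SVP in the gas phase, in electronic energy, above the separated molecules. Now I go through the single points, one level at a time. The first one brings a barrier of 9.9 kcal/mol at B3LYP-D3(BJ)/6-31G(d)//B3LYP-D3(BJ)/def2-SVP in the gas phase, in electronic energy, above the separated molecules. I move to the next functional and write down a barrier of 13.7 kcal/mol at ωB97X-D/def2-SVP//B3LYP-D3(BJ)/def2-SVP in the gas phase, in electronic energy, above the separated molecules. With that functional's other basis set I have a barrier of 18.8 kcal/mol at ωB97X-D/def2-TZVP//B3LYP-D3(BJ)/def2-SVP in the gas phase, in electronic energy, above the separated molecules. The next entry is a barrier of 16.3 kcal/mol at ωB97M-V/def2-TZVP//B3LYP-D3(BJ)/def2-SVP in the gas phase, in electronic energy, above the separated molecules. The last single point delivers a barrier of 16.8 kcal/mol at M06-2X/def2-TZVP//B3LYP-D3(BJ)/def2-SVP in the gas phase, in electronic energy, above the separated molecules.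

Now the other end of the path, the product against the two reactants. Again I begin at the geometry's own level, with a -9.9 kcal/mol reaction energy at B3LYP-D3(BJ)/def2-SVP in the gas phase, in electronic energy, between the separate, relaxed molecules of the two sides. Next on my list stands a -11.8 kcal/mol reaction energy at B3LYP-D3(BJ)/6-31G(d)//B3LYP-D3(BJ)/def2-SVP in the gas phase, in electronic energy, between the separate, relaxed molecules of the two sides. Then I note a -16.1 kcal/mol reaction energy at ωB97X-D/def2-SVP//B3LYP-D3(BJ)/def2-SVP in the gas phase, in electronic energy, between the separate, relaxed molecules of the two sides. After it comes a -10.5 kcal/mol reaction energy at ωB97X-D/def2-TZVP//B3LYP-D3(BJ)/def2-SVP in the gas phase, in electronic energy, between the separate, relaxed molecules of the two sides. I add a -14.8 kcal/mol reaction energy at ωB97M-V/def2-TZVP//B3LYP-D3(BJ)/def2-SVP in the gas phase, in electronic energy, between the separate, relaxed molecules of the two sides. That leaves a -9.7 kcal/mol reaction energy at M06-2X/def2-TZVP//B3LYP-D3(BJ)/def2-SVP in the gas phase, in electronic energy, between the separate, relaxed molecules of the two sides.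

Back to the barrier, and to the third question. I set each level against the geometry's own level, in the same order.

From B3LYP-D3(BJ)/def2-SVP to B3LYP-D3(BJ)/6-31G(d)//B3LYP-D3(BJ)/def2-SVP the barrier, counted from the separated molecules, moves by 0.7 kcal/mol: the two values count as about the same; both barriers are in electronic energy in the gas phase. I take the next level: from B3LYP-D3(BJ)/def2-SVP to ωB97X-D/def2-SVP//B3LYP-D3(BJ)/def2-SVP the barrier, counted from the separated molecules, rises by 3.1 kcal/mol; both barriers are in electronic energy in the gas phase. From B3LYP-D3(BJ)/def2-SVP to ωB97X-D/def2-TZVP//B3LYP-D3(BJ)/def2-SVP the barrier, counted from the separated molecules, rises by 8.2 kcal/mol; both barriers are in electronic energy in the gas phase. Then from B3LYP-D3(BJ)/def2-SVP to ωB97M-V/def2-TZVP//B3LYP-D3(BJ)/def2-SVP the barrier, counted from the separated molecules, rises by 5.7 kcal/mol; both barriers are in electronic energy in the gas phase. One level remains: from B3LYP-D3(BJ)/def2-SVP to M06-2X/def2-TZVP//B3LYP-D3(BJ)/def2-SVP the barrier, counted from the separated molecules, rises by 6.2 kcal/mol; both barriers are in electronic energy in the gas phase.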